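The question: how high is the barrier of `[CH3:6][OH:4].CC(C)(C)C/[CH:5]=[N:1]/C>>[CH2:6]=[O:4].CC(C)(C)C[CH2:5][NH:1]C`, and how does the number depend on the starting point of the count and on the level of theory?

In the imine, C5 carries a neopentyl group and one hydrogen, N1 carries a methyl group, and C5 and N1 share a double bond. In methanol, C6 carries H6 and two further hydrogens, and O4 carries H4. Reading the drawing, H6-C6 and O4-H4 break, H6-C5 and H4-N1 form, C6-O4 rises to a double bond and C5-N1 drops to a single bond. As drawn, from left to right, this step is an uncatalysed transfer of two hydrogens from an alcohol to an imine.

The forecaster reasoned that both hydrogens must move at once, with no acid or base to assist. It argued that the carbon-hydrogen bond at C6 is strong and unpolarized. It expected the hydride part of the transfer to build up charge separation in the ring. It expected the methyl and neopentyl groups to neither stabilize nor strongly destabilize the transition state. The forecaster expected the dehydrogenation of the alcohol to be strongly uphill and the hydrogenation of the imine to be clearly downhill. It reasoned that the two should largely cancel, and it expected the imine's part to be the smaller, which would leave the step uphill.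

Now the barrier itself. Unless something else is named, an energy here is an electronic energy at ωB97M-V/def2-TZVP on geometries from B3LYP-D3(BJ)/def2-SVP in the gas phase, and a barrier is counted from the separated molecules. The calculation gives a 29.8 kcal/mol barrier in electronic energy above the separated molecules at ωB97M-V/def2-TZVP//B3LYP-D3(BJ)/def2-SVP in the gas phase. The blind forecast of 37.0 kcal/mol for the barrier in electronic energy above the separated molecules at ωB97M-V/def2-TZVP//B3LYP-D3(BJ)/def2-SVP in the gas phase was 7.2 kcal/mol too high.

The zero of the count is a choice. The same saddle point carries a 39.5 kcal/mol barrier in electronic energy above the complex of the two partners at ωB97M-V/def2-TZVP//B3LYP-D3(BJ)/def2-SVP in the gas phase. Now the gap between the two zeros. Counted from the complex of the two partners the barrier in electronic energy at B3LYP-D3(BJ)/def2-SVP in the gas phase is 14.8 kcal/mol higher than counted from the separated molecules. Keep basis-set superposition in mind: with a double-zeta basis, partners that sit close use each other's basis functions, so the complex and the saddle point both come out a few kcal/mol too low relative to the separated molecules.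

The level of theory is the other choice, with the structures left as they are. Keeping the structures of the saddle point and of the minima on both sides as B3LYP-D3(BJ)/def2-SVP gave them, the barrier in electronic energy above the separated molecules in the gas phase is 19.0 kcal/mol at B3LYP-D3(BJ)/def2-SVP, 24.8 kcal/mol at B3LYP-D3(BJ)/def2-TZVP, 29.8 kcal/mol at M06-2X/6-311+G(d,p), 27.6 kcal/mol at ωB97X-D/6-311+G(d,p) and 29.8 kcal/mol at ωB97M-V/def2-TZVP. Each of these can be set against the geometry's own level. Going from B3LYP-D3(BJ)/def2-SVP to B3LYP-D3(BJ)/def2-TZVP//B3LYP-D3(BJ)/def2-SVP, in electronic energy in the gas phase, raises the barrier, counted from the separated molecules, by 5.8 kcal/mol. Likewise, going from B3LYP-D3(BJ)/def2-SVP to M06-2X/6-311+G(d,p)//B3LYP-D3(BJ)/def2-SVP, in electronic energy in the gas phase, raises the barrier, counted from the separated molecules, by 10.8 kcal/mol. Then, going from B3LYP-D3(BJ)/def2-SVP to ωB97X-D/6-311+G(d,p)//B3LYP-D3(BJ)/def2-SVP, in electronic energy in the gas phase, raises the barrier, counted from the separated molecules, by 8.6 kcal/mol.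

The last question is where the step leads. The step has a reaction energy of 8.6 kcal/mol in electronic energy between the minima at the two ends of the path at ωB97M-V/def2-TZVP//B3LYP-D3(BJ)/def2-SVP in the gas phase. It also has a reaction energy of 9.0 kcal/mol in electronic energy between the minima at the two ends of the path at B3LYP-D3(BJ)/def2-SVP in the gas phase. The calculation adds a reaction energy of 2.5 kcal/mol in electronic energy between the separate, relaxed molecules of the two sides at ωB97M-V/def2-TZVP//B3LYP-D3(BJ)/def2-SVP in the gas phase. The blind forecast of 3.0 kcal/mol for the reaction energy in electronic energy between the separate, relaxed molecules of the two sides at ωB97M-V/def2-TZVP//B3LYP-D3(BJ)/def2-SVP in the gas phase was 0.5 kcal/mol too high, which counts as a hit.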